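`c1ccc([N+:3](=[CH2:7])[O-:8])cc1.O=C1OC[CH:1]=[CH:5]1>>O=C1OC[C@H:1]2[CH2:7][N:3](c3ccccc3)[O:8][C@@H:5]12`

`CC[N+:3](=[CH2:7])[O-:8].O=C1OC[CH:1]=[CH:5]1>>CC[N:3]1[CH2:7][C@H:1]2COC(=O)[C@H:5]2[O:8]1`

The two reactions drawn here belong to one class: read from left to right, each is a 1,3-dipolar cycloaddition of a nitrone to an alkene.

The single change between the two structures is the group on N3: a phenyl ring in the phenyl member, an ethyl group in the ethyl member. Everything else in the drawings is shared, except that the products' fused ring systems are drawn as mirror images; the hand is arbitrary, as each reaction gives both enantiomers. In each member the nitrone has N3 at its centre, formally positive, joined by a double bond to the methylene carbon C7 and by a single bond to O8, which carries the formal negative charge. The alkene partner is the same molecule in both members, a five-membered unsaturated lactone. Its ring holds the double bond C1-C5, with C5 attached to the carbonyl carbon and C1 attached to the ring methylene that leads to the ring oxygen.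

Two bonds form in each member: C7-C1 and O8-C5. In the same step C7-N3 drops to a single bond, and C1-C5 drops to a single bond. The changed group sits on N3, which takes no new bond itself and stands next to C7 and O8, the two atoms of the nitrone that do. The bonds within the group are drawn alike on both sides of the arrow. Each product carries no formal charge on N3 or O8 and has two fused five-membered rings sharing C1-C5: the lactone ring and a new ring of C1, C7, N3, O8 and C5, in which N3 bears the phenyl or ethyl group.

The numbers compared are electronic energies in the gas phase; no structure is optimised anew for either level: the geometries are those of B3LYP-D3(BJ)/def2-SVP; at 1.0 kcal/mol or less a gap counts as too close to call; a barrier means, for both members, the height above the separated molecules. Each member's transition state is the exo one; the endo paths are not compared here. At B3LYP-D3(BJ)/def2-SVP the barrier is 3.3 kcal/mol for the phenyl member and 7.9 kcal/mol for the ethyl member: the phenyl member has the lower barrier, by 4.6 kcal/mol. The phenyl member's barrier stands at 9.9 kcal/mol and the ethyl member's at 13.7 kcal/mol at ωB97M-V/def2-TZVP; the phenyl member's is the lower by 3.8 kcal/mol. The phenyl member's barrier moves by +6.6 kcal/mol from B3LYP-D3(BJ)/def2-SVP to ωB97M-V/def2-TZVP, the ethyl member's by +5.8 kcal/mol; the gap, the ethyl member's barrier less the phenyl member's, goes from +4.6 kcal/mol to +3.8 kcal/mol: a move of 0.8 kcal/mol. With 153 pairs of 197 reactions of this class counted, barriers move by 5.3 kcal/mol in the median, gaps by 0.6 kcal/mol, each taken without its sign; in eight of ten pairs the gap moves by 1.2 kcal/mol at most; counted over the 94 pairs whose gap is called at B3LYP-D3(BJ)/def2-SVP: the same order at ωB97M-V/def2-TZVP in 70, the other order in none, too close to call in 24; this pair is among those counted. Turning to a further pair of the class, the gap at ωB97M-V/def2-TZVP is estimated as the gap at B3LYP-D3(BJ)/def2-SVP, plus or minus 1.2 kcal/mol in eight cases of ten; a barrier by itself moves by 5.3 kcal/mol in the median, at least twice as far as a gap (0.6 kcal/mol); none of these numbers says how accurate either level is. Here the gap moves by 0.8 kcal/mol, which is within the allowance of 1.2 kcal/mol; the pair's order holds: the phenyl member has the lower barrier at B3LYP-D3(BJ)/def2-SVP and at ωB97M-V/def2-TZVP.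

How often such an estimate holds was counted on some computed cases of the class; for further cases it may hold less often.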